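The bonds that form and break belong to the reduction of a ketone bearing a benzothiophene ring by an iridium hydride: `c1ccc2sc([C:3](CC[C@@H]3CN4CCC3CC4)=[O:2])cc2c1.[IrH+:5]<-1<-2<-3<-4<-5(<-[c]6([c]1([c-]2([c]3([c]46C)C)C)C)C)[N:4](S(=O)(=O)C)CC[NH2:7]5>>c1ccc2sc([C@@H:3](CC[C@@H]3CN4CCC3CC4)[OH:2])cc2c1.[Ir+:5]1<-2<-3<-4<-5([NH:7]CC[N:4]1S(=O)(C)=O)<-[c]1([c]2(C)[c-]5([c]4([c]13C)C)C)C`

As drawn, C3-H5 and O2-H7 form while Ir5-H5 and N7-H7 break. In kind, the step is a transfer of two hydrogens, one from iridium and one from nitrogen, to a carbonyl group. In the starting complex Ir5 holds pentamethylcyclopentadienyl and a mesylated ethylenediamine, and the metal also holds H5, while H7 sits on N7, the amine nitrogen of the chelate. The source of both energies and geometries is a neural network potential, OrbMol v2. C3 bears O2, the benzothiophene ring and a chain that ends in a quinuclidine cage. The charges drawn on the metal and on its ring cancel, and the complex is neutral. At the start and at the end the two drawn molecules form one complex.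

The forecaster had the structures, the type of step, the method and a remark on the start, but no number. It took the metal for an electron-rich hydride, whose ring methyl groups pushed density into iridium and made H5 a good hydride donor, while the mesyl group on N4 tempered that donor power yet stabilised the amido product. It saw N7-H7 as an acidic amine proton held to O2 by a hydrogen bond in the starting complex, which pre-organised a ring of atoms and eased the climb. It judged that the electron-rich heteroaromatic ring, sharing its density with the carbonyl, made C3 only a modest electrophile, that the loss of that sharing put the barrier somewhat above that of a simple ketone, and that the alkyl chain with its bicyclic amine added bulk but little electronic effect. It pictured a concerted but asynchronous transfer, with the hydride moving first and H7 lagging and then sliding to O2 almost without a separate step, and it placed the saddle somewhat late. For the overall energy, it set the new bonds to C3 and O2 against the lost sharing between ring and carbonyl and an unsaturated amido iridium, a centre relieved by donation from the nitrogen lone pair and by a hydrogen bond from the alcohol to N7, and it settled on a step near thermoneutral and slightly uphill.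

At the saddle point the hydride lies nearer to carbon than to the metal but still bridges both, and the proton is on the move. Ir5-H5 moves from 1.60 Å before the step to 1.92 Å at the saddle; the forecast of 1.74 Å for Ir5-H5 at the saddle point lay 0.18 Å too short. C3-H5 goes from 1.22 Å in the transition state to 1.10 Å after the step, and the forecast of 1.55 Å for C3-H5 at the transition state proved 0.33 Å too long. N7-H7 is 1.02 Å before the step and 1.12 Å at the saddle point, and after the step O2-H7 reads 0.99 Å. The saddle-point length of O2-H7 is left out, as the method fixes it less well. Within the carbonyl unit, O2-C3 comes to 1.33 Å at the transition state, against 1.22 Å before the step and 1.41 Å after the step. Around the metal, before the step Ir5-N7 is 2.15 Å, at the transition state 2.10 Å, after the step 1.99 Å, and at the transition state Ir5-N4 measures 2.06 Å; it is 2.11 Å before the step and 2.00 Å after the step. Along the paths of the moving hydrogens, the angle Ir5-H5-C3 measures 153° in the transition state, and the angle N7-H7-O2 is 166° in the transition structure.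

OrbMol v2 imitates ωB97M-V/def2-TZVPD, and a small network taught at this level on like steps corrected the electronic energies. Zero-point energy is left out of the electronic energies, while a hydrogen moves in this step. Gas-phase electronic energy is meant, counted from the starting minimum. The step requires a climb of 21.6 kcal/mol to the saddle point. The barrier starts from a single conformer and arrangement of the partners, and a lower one is not ruled out. On the barrier the forecaster offered 10.0 kcal/mol, which is 11.6 kcal/mol too low. The second minimum sits 7.4 kcal/mol above the first, and the guess for end minus start, 3.0 kcal/mol, ended up 4.4 kcal/mol too low. The same profile gives 14.2 kcal/mol for the reverse step. The earlier and later steps of the cycle were left out.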